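What sits on the atoms that react? The reaction as drawn is `O=[N+]([O-])c1cccc(-c2ccc(-[c:7]3[o:8][c:3](=O)[s:2][n:4]3)cc2)c1>>O=[C:3]=[O:8].O=[N+]([O-])c1cccc(-c2ccc([C:7]#[N+:4][S-:2])cc2)c1`. The reactant holds a five-membered ring. C7 carries the ring's only carbon substituent, a phenylene unit that bears a nitrophenyl group at its para position, with the nitro group meta to the bond between the two aryl rings. C7 is bonded to O8 and N4. C3 lies between O8 and S2 and carries an exocyclic oxygen, and S2 is bonded to N4. On the right stand carbon dioxide, built from C3, O8 and that exocyclic oxygen, and a chain in which C7 is triple-bonded to N4, with a positive formal charge on N4 and a negative one on S2. C7-O8 and S2-C3 break as drawn.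

As drawn, from left to right, this step is a loss of carbon dioxide from a 1,3,4-oxathiazol-2-one to a nitrile sulfide.

The saddle point and the minima on both sides were optimised at B3LYP-D3(BJ)/def2-SVP, and every other level here is a single point on those geometries. A barrier is always a barrier at some level, so a careful reader asks which one. How high is the barrier at the geometry's own level? What do the two single-point levels give? How far does each stand from the geometry's own level?

Barriers are counted from the reactant at its lowest located minimum; unless something else is named they are given in electronic energy, in the gas phase, at B3LYP-D3(BJ)/def2-SVP. For this loss of the two ring bonds, the calculation arrives at a barrier in electronic energy above the reactant at its lowest located minimum at B3LYP-D3(BJ)/def2-SVP in the gas phase that comes to 34.2 kcal/mol. What of the saddle point under the next level? Its energy yields a barrier in electronic energy above the reactant at its lowest located minimum at ωB97M-V/def2-TZVP//B3LYP-D3(BJ)/def2-SVP in the gas phase that comes to 42.1 kcal/mol. The remaining level brings a barrier in electronic energy above the reactant at its lowest located minimum at ωB97X-D/def2-TZVP//B3LYP-D3(BJ)/def2-SVP in the gas phase that comes to 41.6 kcal/mol.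

What separates the two ends of the step? The computed energies of reactant and products give a reaction energy of 14.6 kcal/mol in electronic energy between the separate, relaxed molecules of the two sides at B3LYP-D3(BJ)/def2-SVP in the gas phase. Next comes a reaction energy of 22.2 kcal/mol in electronic energy between the separate, relaxed molecules of the two sides at ωB97M-V/def2-TZVP//B3LYP-D3(BJ)/def2-SVP in the gas phase. The last entry is a reaction energy of 17.3 kcal/mol in electronic energy between the separate, relaxed molecules of the two sides at ωB97X-D/def2-TZVP//B3LYP-D3(BJ)/def2-SVP in the gas phase.

That leaves the distance of each barrier from the one at the geometry's own level, taken in the same order. In electronic energy in the gas phase, the change from B3LYP-D3(BJ)/def2-SVP to ωB97M-V/def2-TZVP//B3LYP-D3(BJ)/def2-SVP raises the barrier, counted from the reactant at its lowest located minimum, by 7.9 kcal/mol. For the remaining level, in electronic energy in the gas phase, the change from B3LYP-D3(BJ)/def2-SVP to ωB97X-D/def2-TZVP//B3LYP-D3(BJ)/def2-SVP raises the barrier, counted from the reactant at its lowest located minimum, by 7.4 kcal/mol.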